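`C[CH:3]=[N+:6]=[N-:2].CC(=O)N[C:9](C)=[CH2:7]`

The ring in which the bonds change holds five atoms, C3, N6, N2, C7 and C9, and the reaction as drawn labels each of them: `C[CH:3]=[N+:6]=[N-:2].CC(=O)N[C:9](C)=[CH2:7]>>CC(=O)N[C@@:9]1(C)[C@@H:3](C)[N:6]=[N:2][CH2:7]1`. As drawn, from left to right, this step is a 1,3-dipolar cycloaddition of a diazo compound to an alkene. Read the drawing before trusting any figure. C3 bears a methyl group and one hydrogen, and N2 is the end nitrogen of the diazo unit. C9 bears a methyl group and the amide nitrogen, and C7 is the methylene end of the alkene. Two bonds form, C3-C9 and N2-C7, and the ring closes. C3-N6 drops to a single bond. C9-C7 drops to a single bond.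

How high is the saddle point on the way there? And what exactly is meant when one figure is called the barrier? A sceptic needs the kind of energy, the point it is counted from, the method and the medium, and these come ahead of any figure: what follows is electronic energy at ωB97M-V/def2-TZVP on geometries from B3LYP-D3(BJ)/def2-SVP in the gas phase, with each barrier counted from the complex of the two partners, wherever nothing else is named. On this convention the step has a barrier of 23.4 kcal/mol in electronic energy above the complex of the two partners at ωB97M-V/def2-TZVP//B3LYP-D3(BJ)/def2-SVP in the gas phase.

What does that figure leave out? Zero-point energy is the vibrational energy that a molecule keeps even in its lowest state. Once it is counted, the step has a barrier of 24.0 kcal/mol in electronic energy with zero-point energy above the complex of the two partners at ωB97M-V/def2-TZVP//B3LYP-D3(BJ)/def2-SVP in the gas phase. At B3LYP-D3(BJ)/def2-SVP in the gas phase, electronic energy with zero-point energy in place of electronic energy moves the barrier, counted from the complex of the two partners, by 0.6 kcal/mol: the two values count as about the same.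

And with enthalpy? The calculation arrives at a barrier of 22.6 kcal/mol in enthalpy above the complex of the two partners at ωB97M-V/def2-TZVP//B3LYP-D3(BJ)/def2-SVP in the gas phase. At B3LYP-D3(BJ)/def2-SVP in the gas phase, enthalpy in place of electronic energy moves the barrier, counted from the complex of the two partners, by 0.8 kcal/mol: the two values count as about the same.

What happens when the sceptic asks for free energy? The computed path shows a barrier of 28.1 kcal/mol in free energy (harmonic, 1 atm) above the complex of the two partners at ωB97M-V/def2-TZVP//B3LYP-D3(BJ)/def2-SVP in the gas phase. At B3LYP-D3(BJ)/def2-SVP in the gas phase, free energy (harmonic, 1 atm) in place of electronic energy raises the barrier, counted from the complex of the two partners, by 4.7 kcal/mol.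

How much hangs on the treatment of the low modes? Here the step has a barrier of 26.4 kcal/mol in free energy (low modes after Grimme, 1 atm) above the complex of the two partners at ωB97M-V/def2-TZVP//B3LYP-D3(BJ)/def2-SVP in the gas phase. At B3LYP-D3(BJ)/def2-SVP in the gas phase, free energy (low modes after Grimme, 1 atm) in place of electronic energy raises the barrier, counted from the complex of the two partners, by 3.0 kcal/mol.

One choice remains open: what does a change of standard state do? With the harmonic treatment, the saddle point stands at a barrier of 28.1 kcal/mol in free energy (harmonic, 1 M) above the complex of the two partners at ωB97M-V/def2-TZVP//B3LYP-D3(BJ)/def2-SVP in the gas phase. With the low modes treated apart, it stands at a barrier of 26.4 kcal/mol in free energy (low modes after Grimme, 1 M) above the complex of the two partners at ωB97M-V/def2-TZVP//B3LYP-D3(BJ)/def2-SVP in the gas phase.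

Where does the step lead? The path shows a -31.8 kcal/mol reaction energy in electronic energy between the minima at the two ends of the path at ωB97M-V/def2-TZVP//B3LYP-D3(BJ)/def2-SVP in the gas phase. It also shows a -21.8 kcal/mol reaction energy in electronic energy between the minima at the two ends of the path at B3LYP-D3(BJ)/def2-SVP in the gas phase.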